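Let us start with what the board shows. We draw `C/[CH:3]=[C:6](/C)[C:9]1=[N:7][C:5]1(C)C`. Its ring has three atoms: C5, N7 and C9. Two methyl groups sit on C5, and N7 is doubly bonded to C9. C9 carries the open chain, which begins at C6. C6 bears a methyl group and is doubly bonded to C3, and C3 bears a methyl group and a hydrogen.

We have two partners to offer C3. C5-C9 breaks on both paths, and the paths part over which end of that bond C3 takes up. On path 1, C9-C3 forms. That gives `C[C:5](C)=[N:7][C:9]1=[C:6](C)[CH:3]1C`, where C3, C6 and C9 make a three-membered ring and C5 stands outside it, doubly bonded to N7. Here C9-N7 drops to a single bond and C5-N7 rises to a double bond. On path 2, C5-C3 forms. That gives `C[C:6]1=[C:9]=N[C:5](C)(C)[CH:3]1C`, a five-membered ring of C3, C6, C9, the nitrogen and C5, with C9 doubly bonded to both C6 and the nitrogen. On both paths C6-C3 drops to a single bond and C9-C6 rises to a double bond. Both products have the same atoms as the reactant.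

A forecaster reasoned from these structures with no calculation at hand. The forecaster reasoned that cleavage of C5-C9 would open both paths, and that the two paths would differ only in where the new bond would close. The forecaster expected that the three-membered ring of path 1 would carry some penalty, and that the imine double bond outside it would be an ordinary one. The forecaster thought that C3 would lie near C9 in the opened ring, and that the transition state would be compact. The forecaster argued that a cumulated unit at C9 would want to be linear, and that the five-membered ring of path 2 would bend it severely. It expected that this bending would already be felt at the transition state. The forecaster reasoned that C5 would be a poor end for reaching a methylated C3. The forecaster expected that path 1 would have the lower barrier, and that the barrier of path 2 would stand above it by a stated gap.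

Energies are given in electronic energy at ωB97M-V/def2-TZVP//B3LYP-D3(BJ)/def2-SVP in the gas phase, unless something else is named, and a barrier is counted from the minimum at the reactant end of the path. On the ordering of the two barriers, the blind forecast that path 1 would have the lower barrier does not hold: the barrier in electronic energy above the minimum at the reactant end of the path at ωB97M-V/def2-TZVP//B3LYP-D3(BJ)/def2-SVP in the gas phase on path 2, 70.6 kcal/mol, is lower than that on path 1, 73.7 kcal/mol. The blind forecast of 8.0 kcal/mol for the gap by which path 1 would lie below the other, both barriers taken in electronic energy above the minimum at the reactant end of the path at ωB97M-V/def2-TZVP//B3LYP-D3(BJ)/def2-SVP in the gas phase, came out 11.1 kcal/mol too large.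

We now take the paths as computed. Path 2 is favoured over path 1, of the paths computed, and the barrier in electronic energy above the minimum at the reactant end of the path at ωB97M-V/def2-TZVP//B3LYP-D3(BJ)/def2-SVP in the gas phase of path 2 lies 3.1 kcal/mol below that of path 1.

What do the changing bonds do on the way to each saddle point? The bond orders are of Wiberg's kind, in the IAO basis, at B3LYP-D3(BJ)/def2-SVP. We take path 1 and its new bond onto C9. C9-C3 has made 86% of its change in bond order at the transition state of path 1. Then the breaking bond: C5-C9 has made 43% of its change in bond order. C9-C3 is further along than C5-C9 at the transition state of path 1, and the transition state of path 1 is late.

Now path 2 and its new bond onto C5. C5-C3 has made 36% of its change in bond order at the transition state of path 2. Then the breaking bond on this path: C5-C9 has made 44% of its change in bond order. The transition state of path 2 is central.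

We put the two side by side on the board. The share of its change in bond order that C5-C9 has made at the transition state of path 1, 43%, and that at the transition state of path 2, 44%, are about the same. Next we ask how evenly the bond changes run at the two saddle points. The synchronicity at the transition state of path 1, 0.67, is smaller than that at the transition state of path 2, 0.90.

What of the two ends of each path? The reaction energy in electronic energy between the minima at the two ends of the path at ωB97M-V/def2-TZVP//B3LYP-D3(BJ)/def2-SVP in the gas phase on path 1, 15.8 kcal/mol, is lower than that on path 2, 39.3 kcal/mol.

One more pair of barriers stands beside these. The calculation has a barrier on path 1 of 71.6 kcal/mol in electronic energy above the minimum at the reactant end of the path at B3LYP-D3(BJ)/def2-SVP in the gas phase. Next to it stands a barrier on path 2 of 69.3 kcal/mol in electronic energy above the minimum at the reactant end of the path at B3LYP-D3(BJ)/def2-SVP in the gas phase.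

We still have the two forming and breaking bonds to average. The mean share of their change in bond order that the two forming and breaking bonds have made at the transition state of path 2, 40%, is smaller than that at the transition state of path 1, 64%. Does that share go along with the barrier here?

In this pair the lower barrier in electronic energy above the minimum at the reactant end of the path at ωB97M-V/def2-TZVP//B3LYP-D3(BJ)/def2-SVP in the gas phase goes with the smaller mean share of their change in bond order that the two forming and breaking bonds have made at the transition state.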